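`C[C:5](=[CH2:7])/[CH:3]=[CH:4]/Cl.O=C[CH:8]=[CH2:6]`

Both reactions start from the same diene, `[CH2:7]=[C:5](C)/[CH:3]=[CH:4]/Cl`, which carries a methyl group on C5 and a chlorine on C4. Its partner has a double bond C8-C6 with a bare methylene end at C6 and a carbonyl group on C8: the formyl member uses `C=CC=O`, the trifluoroacetyl member `C=CC(=O)C(F)(F)F`. The labelled reactions are `C[C:5](=[CH2:7])/[CH:3]=[CH:4]/Cl.O=C[CH:8]=[CH2:6]>>C[C:5]1=[CH:3][C@H:4](Cl)[CH2:6][C@@H:8](C=O)[CH2:7]1` and `C[C:5](=[CH2:7])/[CH:3]=[CH:4]/Cl.O=C(C(F)(F)F)[CH:8]=[CH2:6]>>C[C:5]1=[CH:3][C@@H:4](Cl)[CH2:6][C@H:8](C(=O)C(F)(F)F)[CH2:7]1`. Two bonds form, C4-C6 and C7-C8. C5-C3 rises to a double bond, while C7-C5, C3-C4 and C8-C6 each drop to a single bond. In both members the transition state is exo, with the carbonyl group on C8 s-cis to the C8-C6 double bond, and the reacting atoms form a ring of six atoms. The one change is the group on C8, an atom that gains a bond in the step.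

The forecaster reasoned that the methyl group on C5 would raise the reactivity of the diene a little and that the chlorine on C4 would dampen it. The forecaster concluded that the barrier would be set mostly by how low the partner could bring its accepting orbital. The forecaster thought that a formyl group would already be a good acceptor and that a trifluoroacetyl group would be a stronger one, because its three fluorines should drain the carbonyl carbon. The forecaster judged that the trifluoromethyl group would cost little in this approach. The forecaster expected the trifluoroacetyl member to have the lower barrier and guessed a size for the gap.

Unless something else is named, an energy here is an electronic energy at ωB97M-V/def2-TZVP on geometries from B3LYP-D3(BJ)/def2-SVP in the gas phase, and a barrier is counted from the separated molecules. Turning to the order of the two barriers, the blind forecast that the trifluoroacetyl member would have the lower barrier holds: the barrier in electronic energy above the separated molecules at ωB97M-V/def2-TZVP//B3LYP-D3(BJ)/def2-SVP in the gas phase for the formyl member, 19.0 kcal/mol, is higher than that for the trifluoroacetyl member, 16.0 kcal/mol. The blind forecast of 2.5 kcal/mol for the gap by which the trifluoroacetyl member would lie below the other, both barriers taken in electronic energy above the separated molecules at ωB97M-V/def2-TZVP//B3LYP-D3(BJ)/def2-SVP in the gas phase, came out 0.5 kcal/mol too small, which counts as a hit. In the calculation, the barrier in electronic energy above the separated molecules at ωB97M-V/def2-TZVP//B3LYP-D3(BJ)/def2-SVP in the gas phase of the trifluoroacetyl member lies 3.0 kcal/mol below that of the formyl member.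

Each transition state comes next. By bond order is meant the Wiberg bond order in the IAO basis, by charge the IAO charge, at B3LYP-D3(BJ)/def2-SVP. The group sits on C8, and the bond to ask about is C7-C8, set beside C4-C6. At the transition state of the formyl member, C4-C6 is further along than C7-C8, and at the transition state of the trifluoroacetyl member, C7-C8 is less advanced than C4-C6. The transition state is early in both members. Across the reacting atoms, the two members are about the same in the mean share of their change in bond order that the two forming bonds have made, the charge on C7, the charge on C4, the charge on C8, the charge on C6 and the synchronicity, all at the transition state. The step ends at the rings `CC1=C[C@H](Cl)C[C@@H](C=O)C1` and `CC1=C[C@@H](Cl)C[C@H](C(=O)C(F)(F)F)C1`, and for these the reaction energy in electronic energy between the separate, relaxed molecules of the two sides at ωB97M-V/def2-TZVP//B3LYP-D3(BJ)/def2-SVP in the gas phase for the formyl member, -48.2 kcal/mol, and that for the trifluoroacetyl member, -49.1 kcal/mol, are about the same. Last comes the pair of barriers from the method that supplied the geometries: the barrier in electronic energy above the separated molecules at B3LYP-D3(BJ)/def2-SVP in the gas phase for the trifluoroacetyl member, 8.3 kcal/mol, is lower than that for the formyl member, 11.7 kcal/mol.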